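Let us put the drawing on the board: `C(/[CH:6]=[CH:1]/C(=O)NC1=CC(=O)[C@H]2O[C@H]2C1=O)=C\CC(C)C.C1[CH:4]=[CH:8][CH:5]=[CH:2]1>>[C@H]12O[C@@H]2C(=O)C=C(C1=O)NC(=O)[C@@H:1]1[C@@H:6](/C=C/CC(C)C)[C@@H:4]2[CH:8]=[CH:5][C@H:2]1C2`. On the left stands the substrate, an open chain with two conjugated carbon-carbon double bonds. C1 carries the amide carbonyl and C6 carries the alkenyl chain. The amide nitrogen sits on a six-membered ring with two ketone carbonyls and a fused three-membered ring that holds oxygen. Beside it we have the cyclopentadiene, a five-membered ring with double bonds at C4-C8 and C5-C2. In the product C6-C4 and C1-C2 are new bonds. C6-C1, C4-C8 and C5-C2 each drop to a single bond, and C8-C5 becomes a double bond.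

In kind, the step is a Diels-Alder reaction.

Now we ask what somebody would say from the drawing. The forecaster was given the drawings, the changing bonds, the method and what was asked, but no number. The forecaster reasoned that the amide carbonyl on C1 would be only a moderate acceptor since nitrogen donation would weaken its pull. The forecaster thought the ring on nitrogen should make the amide somewhat more demanding of electrons. The forecaster argued that the alkenyl group on C6 would add conjugation to be partly given up, and that this should raise the barrier. It also expected the attraction between the two partners to be lost from the reference, and that should push the barrier up. For the geometry, the forecaster reasoned that the acceptor should polarize the alkene and favour bond formation at C6-C4 because C6 would be the more electrophilic end. It expected the alkenyl group to hinder C6 and so to offset part of this pull. The forecaster expected C6-C4 to be the shorter forming bond and C1-C2 the longer one.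

Now we turn to the calculation. Behind both energies and geometries stands OrbMol v2, which is a neural network potential. The potential mimics ωB97M-V with def2-TZVPD. Geometries and energies both include a correction from a small network trained on like steps at the potential's target DFT level. In what follows, barriers are counted from the complex of both partners, in gas-phase electronic energy.

How large is the barrier? We get a barrier that comes to 21.3 kcal/mol. The blind guess of 20.0 kcal/mol for the barrier proved 1.3 kcal/mol too low. Overall, this step has an energy of reaction of -17.6 kcal/mol between the two end minima. Just one starting arrangement and conformer of the partners was followed.

Next we look at the bonds. For what comes now, GFN2-xTB provided the Wiberg bond orders and the charges. The old double bond of the substrate has a bond order of 1.38 for C6-C1 in the transition structure. In the ring of the cyclopentadiene we read a bond order of 1.43 for C4-C8, a bond order of 1.41 for C8-C5 and a bond order of 1.47 for C5-C2.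

That leaves the new bonds. In the product we find C6-C4 at 1.57 Å at the end of the path and a C1-C2 distance of 1.57 Å at the end of the path. At the saddle point they carry a bond order of 0.37 for C6-C4 in the transition state and a bond order of 0.28 for C1-C2. The optimised structure there has C6-C4 measuring 2.10 Å at the transition state. The forecast of 2.15 Å for C6-C4 was 0.05 Å too long. On the other side of the new ring we measure off a C1-C2 distance of 2.26 Å at the transition state. The guess of 2.33 Å for C1-C2 ended up 0.07 Å too long. The carbonyl group on the alkene lies under the diene (endo), and the other approach is not told here.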